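What has to happen to the bonds in `C[S@@:6](=[O:4])[CH2:2][CH2:5]C(=O)C(F)(F)F>>C[S:6][OH:4].O=C(C(F)(F)F)[CH:5]=[CH2:2]`, and how high is the barrier of this step?

Start with the bonds: H5-O4 has to be made, H5-C5 and C2-S6 have to be broken, C5-C2 rises to a double bond, and S6-O4 drops to a single bond. The step drawn here, read from left to right, is a sulfoxide syn elimination.

Now take the reactant slowly, in its plain form `C[S@@](=O)CCC(=O)C(F)(F)F` and in its labelled form `C[S@@:6](=[O:4])[CH2:2][CH2:5]C(=O)C(F)(F)F`. It is a single open-chain molecule with no ring. At one end of the chain stands the sulfoxide group. Its sulfur, S6, bears a methyl group, the oxygen O4, drawn with a double bond, and the methylene carbon C2. The drawing also gives S6 a stereo mark. C2 is joined to C5, a second methylene carbon, and H5 is one of the two hydrogens on C5. C5 also bears a ketone carbonyl carbon, and that carbon in turn bears a trifluoromethyl group.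

Look at where the reacting atoms stand. O4 lies on the sulfur attached to C2, and H5 lies on the carbon next to C2. The hydrogen-carrying carbon and the sulfur-carrying carbon are therefore neighbours. The bonds of the methyl group, the carbonyl group and the trifluoromethyl group stand outside the list of changes, and C2 keeps both of its hydrogens.

The single reactant ends up as two molecules. In `C[S:6][OH:4]` the new bond is H5-O4, and S6 now bears a methyl group and a hydroxyl group, with its stereo mark gone. In `[CH2:2]=[CH:5]C(=O)C(F)(F)F` the new double bond is C5-C2: C2 is now a terminal methylene carbon, and C5 bears one hydrogen and the carbonyl carbon.

Both barriers count from the reactant at its lowest located minimum, at B3LYP-D3(BJ)/def2-SVP, with geometries and harmonic frequencies of that level, as an ideal gas at 298.15 K and 1 atm; in this class one molecule passes through the saddle point. From electronic to Gibbs free energy a barrier adds three changes: zero-point energy, thermal enthalpy, and entropy times minus the temperature. A correction of -4.3 kcal/mol leads from 13.3 kcal/mol in electronic energy to 9.0 kcal/mol in free energy. The entropy term alone comes to -0.7 kcal/mol: a single molecule keeps its translation and nearly all its rotation on the way to the saddle point. Over 66 counted reactions of the class: a median of -4.0 kcal/mol, -4.8 kcal/mol to -3.1 kcal/mol for four in five; here it lies inside that range. For a further reaction of the class: its electronic barrier less 4.0 kcal/mol, margin 0.9 kcal/mol: enough in at least four of five counted reactions. What the median correction gives here, 9.3 kcal/mol, misses the computed 9.0 kcal/mol by 0.3 kcal/mol: inside the margin.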